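You asked me: one saddle point, so many numbers, which of them is "the barrier"?

Begin with the ring of atoms in which the bonds change, and read it off the reaction as drawn: `C[C:5]1=[CH:4][CH:6]=[CH:3]C1.c1coc(C[CH:9]=[O:7])n1>>C[C@@:5]12C[C@@H:3]([CH:6]=[CH:4]1)[O:7][C@@H:9]2Cc1ncco1`. At the transition state the reacting atoms form a ring of six atoms, and its shape is exo. C5, C4, C6 and C3 come from the ring of `C[C:5]1=[CH:4][CH:6]=[CH:3]C1`, and C9 and O7 come from the aldehyde group of `[O:7]=[CH:9]Cc1ncco1`. Two bonds form, C5-C9 and C3-O7. C4-C6 gains double-bond character, C5-C4 drops to a single bond, C6-C3 drops to a single bond, and C9-O7 drops to a single bond.

As drawn, from left to right, this step is a hetero-Diels-Alder reaction of a diene with a heterodienophile.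

Two questions stand open. How high is this saddle point, and in which kind of energy? From which starting point is the climb counted?

Before any number we need the convention: the level is ωB97M-V/def2-TZVP//B3LYP-D3(BJ)/def2-SVP in the gas phase, the energies are given in electronic energy and a barrier is counted from the separated molecules, unless something else is named. The calculation finds a barrier of 21.3 kcal/mol in electronic energy above the separated molecules at ωB97M-V/def2-TZVP//B3LYP-D3(BJ)/def2-SVP in the gas phase.

Now walk through the kinds of energy, one at a time. Zero-point energy is the next stop, and the saddle point carries a barrier of 23.8 kcal/mol in electronic energy with zero-point energy above the separated molecules at ωB97M-V/def2-TZVP//B3LYP-D3(BJ)/def2-SVP in the gas phase. Enthalpy comes after that, with a barrier of 22.7 kcal/mol in enthalpy above the separated molecules at ωB97M-V/def2-TZVP//B3LYP-D3(BJ)/def2-SVP in the gas phase.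

The free energy of activation is the difference in Gibbs energy between the transition state and its starting point, the quantity that enters the rate constant of the step.

Its harmonic form shows a barrier of 37.7 kcal/mol in free energy (harmonic, 1 atm) above the separated molecules at ωB97M-V/def2-TZVP//B3LYP-D3(BJ)/def2-SVP in the gas phase. Another treatment of the low modes brings a barrier of 38.3 kcal/mol in free energy (low modes after Grimme, 1 atm) above the separated molecules at ωB97M-V/def2-TZVP//B3LYP-D3(BJ)/def2-SVP in the gas phase. The standard state is the last setting, and the harmonic form there has a barrier of 35.8 kcal/mol in free energy (harmonic, 1 M) above the separated molecules at ωB97M-V/def2-TZVP//B3LYP-D3(BJ)/def2-SVP in the gas phase. The low-mode treatment there has a barrier of 36.4 kcal/mol in free energy (low modes after Grimme, 1 M) above the separated molecules at ωB97M-V/def2-TZVP//B3LYP-D3(BJ)/def2-SVP in the gas phase.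

Now the starting point. Everything so far has counted from the separated molecules. The two partners can also meet in a complex, and that minimum at the reactant end of the path is a zero of its own. Taken from there, the climb comes out as a barrier of 28.7 kcal/mol in electronic energy above the complex of the two partners at ωB97M-V/def2-TZVP//B3LYP-D3(BJ)/def2-SVP in the gas phase. The matching free-energy figure is a barrier of 31.9 kcal/mol in free energy (low modes after Grimme, 1 M) above the complex of the two partners at ωB97M-V/def2-TZVP//B3LYP-D3(BJ)/def2-SVP in the gas phase.

How far apart do the two zeros lie? Counted from the complex of the two partners the barrier in electronic energy at B3LYP-D3(BJ)/def2-SVP in the gas phase is 9.4 kcal/mol higher than counted from the separated molecules. The depth of the complex is no sharp number here: in a double-zeta basis close partners borrow each other's basis functions, and that lowers both the complex and the transition state by a few kcal/mol against the separated molecules.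

Where does the step lead? The step ends with a -5.8 kcal/mol reaction energy in electronic energy between the minima at the two ends of the path at ωB97M-V/def2-TZVP//B3LYP-D3(BJ)/def2-SVP in the gas phase. The path also shows a -1.0 kcal/mol reaction energy in electronic energy between the minima at the two ends of the path at B3LYP-D3(BJ)/def2-SVP in the gas phase.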